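Put yourself in the forecaster's seat. You cannot see a single number of the calculation: no energy, no length, no charge. You can see the structures, the bonds that change, the level and the medium. Here is the reaction you have to read: `COC(=O)CC[S:3]C.C/C=C/[CH2:6][Cl:1]>>C/C=C/[CH2:6][S@@+:3](C)CCC(=O)OC.[Cl-:1]`.

As drawn, from left to right, this step is a bimolecular alkylation of a sulfide by an alkyl halide to a sulfonium salt.

Partner A is `COC(=O)CC[S:3]C`, which bears S3, and partner B is `C/C=C/[CH2:6][Cl:1]`, which bears Cl1 and C6. Read the drawing before anything else. In partner A, S3 carries a methyl group on one side and on the other a two-carbon chain that ends in the ester group. In partner B, C6 is a methylene carbon that holds Cl1 and stands next to a carbon-carbon double bond, with a methyl group at the other end of that double bond. What must happen? The bond S3-C6 forms and the bond C6-Cl1 breaks. Two neutral molecules go in. A cation with three carbons on S3 comes out, and beside it a chloride anion.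

What would you say from that alone? The forecaster pictured S3 approaching C6 from the side opposite Cl1. It reasoned that the neighbouring double bond should lower the barrier. The forecaster judged the ester group too remote to do more than slightly dull the sulfur. It argued that separating charge should still cost something. It reasoned that bringing two molecules together should add to the free-energy barrier as well. The forecaster concluded with one figure for the barrier. For the two bonds at the transition state, the forecaster expected both to be stretched, and it guessed one length for each. It reasoned that a step making ions from neutrals should lean toward the product. It reasoned that the double bond should keep the transition state from lying strongly toward the product. The forecaster concluded that the transition state would be central.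

Now the calculation, and you start with the separated partners. The gap from the HOMO of partner B to the LUMO of partner A at B3LYP-D3(BJ)/ma-def2-SVP (with p functions on hydrogen), 6.8 eV, is larger than the gap from the HOMO of partner A to the LUMO of partner B at B3LYP-D3(BJ)/ma-def2-SVP (with p functions on hydrogen), 5.5 eV. Next, what does the path look like? The path runs in one stage, and the saddle point between the two sides carries a single imaginary frequency of 201i cm-1.

Take the bond that breaks. Partner B comes in with C6-Cl1 at 1.87 Å at the reactant end of the path. Then the saddle point: it has C6-Cl1 at 2.53 Å at the transition state. The forecast of 2.30 Å for C6-Cl1 is 0.23 Å shorter than the calculated value.

What about the bond that forms? The sulfonium cation has S3-C6 at 1.86 Å at the product end of the path. The saddle point has S3-C6 at 2.73 Å at the transition state. The forecast of 2.40 Å for S3-C6 is 0.33 Å shorter than the calculated value.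

How is the motion through the saddle point divided? Of the stretching of the two forming and breaking bonds in the imaginary mode, S3-C6 makes up 47%.

How far has each bond travelled? The bond orders are of Wiberg's kind, in the IAO basis and the charges are IAO charges, at B3LYP-D3(BJ)/ma-def2-SVP (with p functions on hydrogen). The saddle point shows an S3-C6 bond order of 0.23 at the transition state and a C6-Cl1 bond order of 0.32. Now set each bond against its destination. S3-C6 has covered 25% of the way to its product bond order. C6-Cl1 has covered 66% of the way to its product bond order. The two forming and breaking bonds have made 45% of their change in bond order on average. The blind forecast that the transition state would be central holds: this is a central transition state. At the transition state, S3-C6 is less advanced than C6-Cl1.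

And the charge, where does it go? Sulfur and chlorine are the atoms to watch. The path opens with S3 with a charge of 0.03 e at the reactant end of the path and Cl1 with a charge of -0.21 e. At the saddle point you read S3 with a charge of 0.19 e at the transition state and Cl1 with a charge of -0.73 e. Counted by whole molecules, partner A has given up 0.23 e of charge at the transition state, and partner B has taken up 0.23 e of charge at the transition state.

That leaves the height of the climb. Energies are given in free energy (harmonic, 1 M) at ωB97M-V/def2-TZVP//B3LYP-D3(BJ)/ma-def2-SVP (with p functions on hydrogen) in a conductor-like polarizable continuum model of acetonitrile, unless something else is named, and a barrier is counted from the separated molecules; the geometries were optimised in that medium too. What does the medium do to the barrier? Going from the gas phase to a conductor-like polarizable continuum model of acetonitrile at B3LYP-D3(BJ)/ma-def2-SVP (with p functions on hydrogen), both on the geometries optimised in a conductor-like polarizable continuum model of acetonitrile, in electronic energy, lowers the barrier, counted from the separated molecules, by 11.3 kcal/mol. How do the two sides of the equation compare? The calculation arrives at a 4.9 kcal/mol reaction energy in free energy (harmonic, 1 M) between the separate, relaxed molecules of the two sides at ωB97M-V/def2-TZVP//B3LYP-D3(BJ)/ma-def2-SVP (with p functions on hydrogen) in a conductor-like polarizable continuum model of acetonitrile. And the functional you choose, what does it do to the barrier? On the geometries optimised at B3LYP-D3(BJ)/ma-def2-SVP (with p functions on hydrogen), the saddle point's and those of the minima on both sides, the barrier in free energy (harmonic, 1 M) above the separated molecules in a conductor-like polarizable continuum model of acetonitrile comes to 14.6 kcal/mol at B3LYP-D3(BJ)/ma-def2-SVP (with p functions on hydrogen), 17.9 kcal/mol at B3LYP-D3(BJ)/def2-TZVP, 23.1 kcal/mol at PBE0-D3(BJ)/def2-TZVP, 25.9 kcal/mol at ωB97X-D/def2-TZVP and 26.3 kcal/mol at ωB97M-V/def2-TZVP. The blind forecast of 24.0 kcal/mol for the barrier in free energy (harmonic, 1 M) above the separated molecules at ωB97M-V/def2-TZVP//B3LYP-D3(BJ)/ma-def2-SVP (with p functions on hydrogen) in a conductor-like polarizable continuum model of acetonitrile lies 2.3 kcal/mol under the calculated value.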